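Start with the drawing and see what sits on the reacting atoms: `[CH3:5][OH:9].COc1cccc([C:6](C(F)F)=[O:7])c1>>[CH2:5]=[O:9].COc1cccc([C@H:6](C(F)F)[OH:7])c1`. C5 is the carbon of methanol, bonded to O9, and O9 carries H9. C6 is the carbonyl carbon of the ketone, double-bonded to O7. It carries a difluoromethyl group and a benzene ring, and that ring has a methoxy group meta to C6.

What has to happen? H5 leaves C5 for C6, and H9 leaves O9 for O7. C5-O9 rises to a double bond, and C6-O7 drops to a single bond. As drawn, from left to right, this step is an uncatalysed transfer of two hydrogens from an alcohol to a carbonyl group.

How hard should that be? The forecaster reasoned that a transfer with no metal or acid to polarise the carbonyl would be difficult. It expected the difluoromethyl group to make C6 a better hydride acceptor. It expected the ring to conjugate with the carbonyl and to counteract that slightly. The forecaster judged methanol a poor hydride donor.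

And the balance of the step? The forecaster reasoned that making formaldehyde from methanol would cost a good deal. It expected the conversion of the ketone into the alcohol to return much of that cost. It expected the difluoromethyl group to favour the alcohol, and it expected the lost conjugation between ring and carbonyl to push the other way. The forecaster concluded that the step would be uphill on balance.

Now we need a convention: what follows is electronic energy at ωB97M-V/def2-TZVP on geometries from B3LYP-D3(BJ)/def2-SVP in the gas phase wherever nothing else is named, with each barrier counted from the separated molecules. The calculation gives a 31.3 kcal/mol barrier in electronic energy above the separated molecules at ωB97M-V/def2-TZVP//B3LYP-D3(BJ)/def2-SVP in the gas phase. The blind forecast of 38.0 kcal/mol for the barrier in electronic energy above the separated molecules at ωB97M-V/def2-TZVP//B3LYP-D3(BJ)/def2-SVP in the gas phase was 6.7 kcal/mol too high.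

Now walk through the kinds of energy. Next comes a 28.4 kcal/mol barrier in electronic energy with zero-point energy above the separated molecules at ωB97M-V/def2-TZVP//B3LYP-D3(BJ)/def2-SVP in the gas phase. Then you reach a 27.4 kcal/mol barrier in enthalpy above the separated molecules at ωB97M-V/def2-TZVP//B3LYP-D3(BJ)/def2-SVP in the gas phase. The free energy of activation is the difference in free energy between the saddle point and the starting point, the quantity on which a rate constant depends. Here you meet a 40.2 kcal/mol barrier in free energy (harmonic, 1 atm) above the separated molecules at ωB97M-V/def2-TZVP//B3LYP-D3(BJ)/def2-SVP in the gas phase. The treatment of the low modes brings a 40.8 kcal/mol barrier in free energy (low modes after Grimme, 1 atm) above the separated molecules at ωB97M-V/def2-TZVP//B3LYP-D3(BJ)/def2-SVP in the gas phase. The standard state is the remaining choice, and the calculation holds a 38.3 kcal/mol barrier in free energy (harmonic, 1 M) above the separated molecules at ωB97M-V/def2-TZVP//B3LYP-D3(BJ)/def2-SVP in the gas phase and a 38.9 kcal/mol barrier in free energy (low modes after Grimme, 1 M) above the separated molecules at ωB97M-V/def2-TZVP//B3LYP-D3(BJ)/def2-SVP in the gas phase.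

From where do you count? Take the other starting point and you find a 37.3 kcal/mol barrier in electronic energy above the complex of the two partners at ωB97M-V/def2-TZVP//B3LYP-D3(BJ)/def2-SVP in the gas phase. Its counterpart is a 34.5 kcal/mol barrier in free energy (low modes after Grimme, 1 M) above the complex of the two partners at ωB97M-V/def2-TZVP//B3LYP-D3(BJ)/def2-SVP in the gas phase. Counted from the complex of the two partners the barrier in electronic energy at B3LYP-D3(BJ)/def2-SVP in the gas phase is 10.8 kcal/mol higher than counted from the separated molecules. Keep basis-set superposition in mind: with a double-zeta basis, partners that sit close use each other's basis functions, so the complex and the saddle point both come out a few kcal/mol too low relative to the separated molecules.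

Where does the step lead? The two sides show a reaction energy of 3.5 kcal/mol in electronic energy between the separate, relaxed molecules of the two sides at ωB97M-V/def2-TZVP//B3LYP-D3(BJ)/def2-SVP in the gas phase. The path shows a reaction energy of 1.9 kcal/mol in electronic energy between the minima at the two ends of the path at ωB97M-V/def2-TZVP//B3LYP-D3(BJ)/def2-SVP in the gas phase. The geometry calculation shows a reaction energy of 5.3 kcal/mol in electronic energy between the minima at the two ends of the path at B3LYP-D3(BJ)/def2-SVP in the gas phase. As for the balance of the two sides, the blind forecast of 5.0 kcal/mol for the reaction energy in electronic energy between the separate, relaxed molecules of the two sides at ωB97M-V/def2-TZVP//B3LYP-D3(BJ)/def2-SVP in the gas phase was 1.5 kcal/mol too high, which counts as a hit.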